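In both `[O:10]=[C:9]([O-:4])[C:8]1([N+:1](=O)[O-])CC(Br)(Br)C1`, the bromo member, and `CCC1(CC)C[C:8]([C:9](=[O:10])[O-:4])([N+:1](=[O:2])[O-:6])C1`, the ethyl member, a carboxylate and a nitro group share one ring carbon. Each molecule is built on a four-membered ring. The shared carbon is C8, the carboxylate carbon is C9 and the nitro nitrogen is N1. For the bromo member the step is drawn as `O=[N+:1]([O-])[C:8]1([C:9](=[O:10])[O-:4])CC(Br)(Br)C1>>[O:10]=[C:9]=[O:4].[O-][N+:1]([O-])=[C:8]1CC(Br)(Br)C1`. C9-C8 breaks, C9 departs with O4 and O10 as carbon dioxide, C9-O4 and C8-N1 rise to double bonds, and the double bond from N1 to oxygen drops to a single bond; the ethyl member undergoes the same step. The one change stands on the ring carbon across from C8: two bromine atoms in one member, two ethyl groups in the other. That carbon is bonded to neither C8 nor C9, and a methylene carbon lies between it and C8 on each side of the ring.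

The forecaster pictured negative charge gathering on C8 and passing onto the nitro oxygens during the stretch of C9-C8. Two bromine atoms were expected to pull on that centre by induction through the compact ring and to steady the growing charge. Two ethyl groups were expected to release electrons slightly and to destabilize the forming anion. The forecaster judged that the remote position would limit the gap, and that two halogens acting together would still leave a clear one. The forecaster concluded that the bromo member would have the lower barrier.

Here the level is ωB97M-V/def2-TZVP//B3LYP-D3(BJ)/ma-def2-SVP (with p functions on hydrogen) in a conductor-like polarizable continuum model of water, energies are told in electronic energy and a barrier is measured from the minimum at the reactant end of the path, save where something else is named; the geometries were optimised in that medium too. The blind forecast that the bromo member would have the lower barrier holds: the barrier in electronic energy above the minimum at the reactant end of the path at ωB97M-V/def2-TZVP//B3LYP-D3(BJ)/ma-def2-SVP (with p functions on hydrogen) in a conductor-like polarizable continuum model of water for the bromo member, 16.9 kcal/mol, is lower than that for the ethyl member, 19.8 kcal/mol. In the calculation, the barrier in electronic energy above the minimum at the reactant end of the path at ωB97M-V/def2-TZVP//B3LYP-D3(BJ)/ma-def2-SVP (with p functions on hydrogen) in a conductor-like polarizable continuum model of water of the bromo member lies 2.9 kcal/mol below that of the ethyl member. On the size of that gap, the blind forecast of 3.0 kcal/mol for the gap by which the bromo member would lie below the other, both barriers taken in electronic energy above the minimum at the reactant end of the path at ωB97M-V/def2-TZVP//B3LYP-D3(BJ)/ma-def2-SVP (with p functions on hydrogen) in a conductor-like polarizable continuum model of water, came out 0.1 kcal/mol too large, which counts as a hit.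

By bond order is meant the Wiberg bond order in the IAO basis, by charge the IAO charge, at B3LYP-D3(BJ)/ma-def2-SVP (with p functions on hydrogen). For the bond that breaks and the carbon that departs, the two members are about the same in the C9-C8 distance and the charge on C9, all at the transition state. Next comes C8, the ring atom that keeps the nitro group. The charge on C8 at the transition state of the ethyl member, -0.05 e, is more positive than that at the transition state of the bromo member, -0.08 e. Along the path, the transition state is late in both members. At the end of the step, the reaction energy in electronic energy between the minima at the two ends of the path at ωB97M-V/def2-TZVP//B3LYP-D3(BJ)/ma-def2-SVP (with p functions on hydrogen) in a conductor-like polarizable continuum model of water for the ethyl member, 13.9 kcal/mol, is higher than that for the bromo member, 11.4 kcal/mol.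

The geometry optimisation supplies a second pair of barriers. The ethyl member has a barrier of 15.6 kcal/mol in electronic energy above the minimum at the reactant end of the path at B3LYP-D3(BJ)/ma-def2-SVP (with p functions on hydrogen) in a conductor-like polarizable continuum model of water for the ethyl member. The bromo member has a barrier of 13.6 kcal/mol in electronic energy above the minimum at the reactant end of the path at B3LYP-D3(BJ)/ma-def2-SVP (with p functions on hydrogen) in a conductor-like polarizable continuum model of water for the bromo member.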